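`C/[CH:2]=[CH:4]/[CH2:5][S:6][C:9]#[N:7]`

What happens to the barrier of the shift of the thiocyanate unit along the allyl chain when the methyl group on C2 is exchanged for a 3-(trifluoromethyl)phenyl group? In `C/[CH:2]=[CH:4]/[CH2:5][S:6][C:9]#[N:7]` C2 carries the methyl group and is double-bonded to C4, while the methylene end C5 is bonded to S6, and S6 bears the cyano group made of C9 and N7. In `FC(F)(F)c1cccc(/[CH:2]=[CH:4]/[CH2:5][S:6][C:9]#[N:7])c1` the 3-(trifluoromethyl)phenyl group stands on C2, and nothing else differs. The reaction of the methyl member reads `C/[CH:2]=[CH:4]/[CH2:5][S:6][C:9]#[N:7]>>C[C@@H:2]([CH:4]=[CH2:5])[N:7]=[C:9]=[S:6]`: N7-C2 forms and S6-C5 breaks in the same step. The reacting atoms form a ring of six atoms at the transition state in both members. The varied group sits directly on C2, an atom that gains a bond.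

The forecaster reasoned that the aryl ring would be conjugated with the alkene in the reactant and that this conjugation would fade as the bond to nitrogen formed. It reasoned that the trifluoromethyl group would blunt the ring's help for positive character at C2. The methyl group was thought to give up no conjugation at all. The forecaster concluded that these effects would outweigh the benzylic help of the ring. It expected the methyl member to have the lower barrier. It argued that the two paths would be electronically very similar, and that the gap should stay narrow.

Energies are given in electronic energy at ωB97M-V/def2-TZVP//B3LYP-D3(BJ)/def2-SVP in the gas phase, unless something else is named, and a barrier is counted from the minimum at the reactant end of the path. On the order of the two barriers: the blind forecast that the methyl member would have the lower barrier holds: the barrier in electronic energy above the minimum at the reactant end of the path at ωB97M-V/def2-TZVP//B3LYP-D3(BJ)/def2-SVP in the gas phase for the 3-(trifluoromethyl)phenyl member, 26.6 kcal/mol, is higher than that for the methyl member, 25.2 kcal/mol. The blind forecast of 1.5 kcal/mol for the gap by which the methyl member would lie below the other, both barriers taken in electronic energy above the minimum at the reactant end of the path at ωB97M-V/def2-TZVP//B3LYP-D3(BJ)/def2-SVP in the gas phase, came out 0.1 kcal/mol too large, which counts as a hit. In the calculation, the barrier in electronic energy above the minimum at the reactant end of the path at ωB97M-V/def2-TZVP//B3LYP-D3(BJ)/def2-SVP in the gas phase of the 3-(trifluoromethyl)phenyl member lies 1.4 kcal/mol above that of the methyl member.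

Now the two transition states. Charges are IAO charges and bond orders are Wiberg bond orders in the IAO basis, at B3LYP-D3(BJ)/def2-SVP. The group stands on C2. The bond to ask about next is N7-C2, set against S6-C5. At the transition state of the methyl member, S6-C5 is further along than N7-C2. At the transition state of the 3-(trifluoromethyl)phenyl member, N7-C2 is less advanced than S6-C5. On the progress of the bond changes, the mean share of their change in bond order that the two forming and breaking bonds have made at the transition state of the 3-(trifluoromethyl)phenyl member, 55%, is larger than that at the transition state of the methyl member, 49%. The transition state is central in both members. The two members are about the same in the charge on N7, the charge on S6, the charge on C5 and the synchronicity, all at the transition state.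

The products are `[CH2:5]=[CH:4][C@H:2](C)[N:7]=[C:9]=[S:6]` and `[CH2:5]=[CH:4][C@H:2]([N:7]=[C:9]=[S:6])c1cccc(C(F)(F)F)c1`, each with N7 bonded to C2 and with C4 double-bonded to C5. Turning to where the step ends, the reaction energy in electronic energy between the minima at the two ends of the path at ωB97M-V/def2-TZVP//B3LYP-D3(BJ)/def2-SVP in the gas phase for the 3-(trifluoromethyl)phenyl member, -0.6 kcal/mol, is higher than that for the methyl member, -2.7 kcal/mol.

The geometry's own level gives a barrier for the methyl member of 16.9 kcal/mol in electronic energy above the minimum at the reactant end of the path at B3LYP-D3(BJ)/def2-SVP in the gas phase. The same level gives a barrier for the 3-(trifluoromethyl)phenyl member of 18.1 kcal/mol in electronic energy above the minimum at the reactant end of the path at B3LYP-D3(BJ)/def2-SVP in the gas phase.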